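How high is the barrier for `COC(=O)[N:1]=[N+:6]=[N-:4].O=C(C(F)(F)F)[C:3]1=[CH:5]CCC1>>COC(=O)[N:1]1[N:6]=[N:4][C@H:5]2CCC[C@@:3]12C(=O)C(F)(F)F`, and what does its transition state look like?

On seeing the two structures, the forecaster thought that the ester group on N1 would pull electron density away from that nitrogen. Before we follow that thought, let us read the drawing together. As drawn, from left to right, this step is a 1,3-dipolar cycloaddition of an azide to an alkene. Partner A is `COC(=O)[N:1]=[N+:6]=[N-:4]`, which bears N1, N4 and N6, and partner B is `O=C([C:3]1=[CH:5]CCC1)C(F)(F)F`, which bears C3 and C5. In partner A, N1 carries the ester group, N6 is the middle nitrogen and N4 is the terminal one. In partner B, C3 carries the trifluoroacetyl group and C5 carries a hydrogen, and both atoms belong to a five-membered carbocycle. The drawn product shows N1-C3 and N4-C5 as new bonds. N1-N6 drops to a single bond, and C3-C5 drops to a single bond. A second five-membered ring closes through N1, N6, N4, C5 and C3, and it shares C3-C5 with the carbocycle.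

Now back to that first thought. The forecaster reasoned that N4 would then be the more nucleophilic end of the dipole, which was a mistake: in an azide that end is the substituted nitrogen, here N1. The forecaster reasoned too that the trifluoroacetyl group on C3 would make C5 the electrophilic site. In the forecaster's picture, that pairing should bring N4 toward C5 with N1 trailing toward C3. The forecaster argued that a ring carbon and the trifluoroacetyl group on C3 would both impede the approach of N1. N1-C3 should therefore stay clearly the longer of the two distances at the transition state. On the height of the climb, the forecaster judged both partners to be electron-poor. It expected a mediocre frontier-orbital match and a higher barrier than a simple azide should meet with an electron-rich alkene. The forecaster concluded that the transition state would be central, because the new bonds would be only partly formed while the nitrogen-nitrogen reorganization would be well under way.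

With those expectations on the table, let us go through the calculation item by item, starting with the overall course of the step. The path has a single stage. The reacting atoms form a ring of five atoms at the transition state. The arrangement there is s-trans: the non-reacting carbonyl group on C3 has its oxygen on the side of its bond to C3 away from the double bond C3-C5.

Take the bond to C3 to begin with. The optimised structure has an N1-C3 distance of 2.20 Å at the transition state. The forecast of 2.38 Å for N1-C3 proved 0.18 Å too long. Turn now to the carbon that carries the hydrogen, where the saddle point holds an N4-C5 distance of 2.02 Å. The forecast of 2.05 Å for N4-C5 proved 0.03 Å too long, which counts as a hit. For scale, the same pairs of atoms finish at an N1-C3 distance of 1.47 Å at the product end of the path and an N4-C5 distance of 1.48 Å.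

Distances are one measure, and bonding is another. Charges are IAO charges and bond orders are Wiberg bond orders in the IAO basis, at B3LYP-D3(BJ)/def2-SVP. Of the two new bonds, the bond order of N1-C3 at the transition state, 0.28, is smaller than that of N4-C5, 0.43. The old framework carries a bond order of 1.36 for N1-N6 at the transition state, a bond order of 1.39 for C3-C5 and a bond order of 2.11 for N6-N4. Set against the whole journey, N1-C3 has made 30% of its change in bond order, and N4-C5 has made 43% of its change in bond order. The two forming bonds have made 37% of their change in bond order on average. That brings us to the place of the saddle point along the path. The blind forecast that the transition state would be central does not hold: the saddle point is early.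

Let us look at the electrons next. Partner A has the HOMO of partner A at -8.1 eV at B3LYP-D3(BJ)/def2-SVP and the LUMO of partner A at -1.5 eV at B3LYP-D3(BJ)/def2-SVP. Partner B has the HOMO of partner B at -7.5 eV at B3LYP-D3(BJ)/def2-SVP and the LUMO of partner B at -2.3 eV at B3LYP-D3(BJ)/def2-SVP. Between the two molecules the calculation arrives at a gap of 5.8 eV from the HOMO of partner A to the LUMO of partner B at B3LYP-D3(BJ)/def2-SVP, and beside it stands a gap of 6.0 eV from the HOMO of partner B to the LUMO of partner A at B3LYP-D3(BJ)/def2-SVP. Some charge also moves between them: partner B has given up 0.08 e of charge at the transition state, and partner A has taken up 0.08 e of charge at the transition state.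

That leaves the energies, and here the convention matters. What follows is electronic energy at ωB97M-V/def2-TZVP on geometries from B3LYP-D3(BJ)/def2-SVP in the gas phase, with each barrier counted from the separated molecules, wherever nothing else is named. For the step from end to end, the computed result is a reaction energy that comes to -29.2 kcal/mol between the separate, relaxed molecules of the two sides, in electronic energy at ωB97M-V/def2-TZVP//B3LYP-D3(BJ)/def2-SVP in the gas phase.

Now the surrounding medium. Going from the gas phase to a conductor-like polarizable continuum model of acetonitrile at B3LYP-D3(BJ)/def2-SVP, in electronic energy, raises the barrier, counted from the separated molecules, by 1.9 kcal/mol. Then, going from the gas phase to the SMD (solvation model based on density) continuum model of acetonitrile at B3LYP-D3(BJ)/def2-SVP, in electronic energy, moves the barrier, counted from the separated molecules, by 0.2 kcal/mol: the two values count as about the same. For the other solvent, going from the gas phase to a conductor-like polarizable continuum model of toluene at B3LYP-D3(BJ)/def2-SVP, in electronic energy, raises the barrier, counted from the separated molecules, by 1.1 kcal/mol. Its second model completes the set: going from the gas phase to the SMD (solvation model based on density) continuum model of toluene at B3LYP-D3(BJ)/def2-SVP, in electronic energy, moves the barrier, counted from the separated molecules, by 0.3 kcal/mol: the two values count as about the same.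

Finally, here is the barrier itself, method by method. The barrier in electronic energy above the separated molecules in the gas phase, always with the saddle point and the minima on both sides as optimised at B3LYP-D3(BJ)/def2-SVP, comes to 11.0 kcal/mol at B3LYP-D3(BJ)/def2-SVP, 10.2 kcal/mol at B3LYP-D3(BJ)/6-31G(d), 17.3 kcal/mol at M06-2X/6-311+G(d,p), 14.9 kcal/mol at M06-2X/6-31G(d) and 18.9 kcal/mol at ωB97M-V/def2-TZVP. The blind forecast of 25.5 kcal/mol for the barrier in electronic energy above the separated molecules at ωB97M-V/def2-TZVP//B3LYP-D3(BJ)/def2-SVP in the gas phase proved 6.6 kcal/mol too high.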